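What does this step do to the molecule, bond by bond?

Begin with the groups at the reacting atoms, in the reaction as drawn: `C[S@:7](=[O:6])[S:8][CH2:3]c1ccc(Br)cc1>>C[S:7][OH:6].Brc1ccc([CH:3]=[S:8])cc1`. As drawn, from left to right, this step is a syn elimination of a thiosulfinate over five centres, giving a thiocarbonyl compound and a sulfenic acid.

On the left stands one molecule. A methyl group sits on the sulfur S7, which also has a double bond to the oxygen O6 and is drawn as a stereocentre. A single bond joins S7 to the second sulfur, S8. S8 is bonded to C3, a methylene carbon that bears a phenyl ring with bromine in the para position. H3 is one of the two hydrogens on C3. The reacting atoms thus lie in one chain: O6, S7, S8, C3, H3.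

On the right stand two molecules. One is the sulfenic acid, in which the former H3 sits on O6. The other is the thiocarbonyl compound, in which S8 is the sulfur of the new thiocarbonyl group on C3, and the aryl ring sits on that same carbon. The H3-O6 bond is new on the product side. The C3-H3 bond breaks, and the S7-S8 bond breaks, which parts the two molecules. C3-S8 rises to a double bond. S7-O6 drops to a single bond. The drawn stereocentre at S7 is gone on the right.

Both reaction energies are differences between the separate, relaxed molecules of the two sides, product side less reactant side; throughout this class one molecule becomes two; the level is B3LYP-D3(BJ)/def2-SVP in the gas phase, for geometries and harmonic frequencies too; each species counts as an ideal gas at 1 atm, 298.15 K. This step's reaction energy: 12.8 kcal/mol in electronic energy, -1.5 kcal/mol in free energy; the correction is -14.3 kcal/mol. By itself the entropy term is -12.6 kcal/mol: each of the two products has translation and rotation of its own, where the one reactant had a single share; the rest of the correction, -1.7 kcal/mol, is zero-point energy and thermal enthalpy. For the 8,144 computed steps of whatever class in which one molecule becomes two, the largest with 24 non-hydrogen atoms, the middle one of the corrections is -15.1 kcal/mol; four in five stay between -17.1 kcal/mol and -13.3 kcal/mol; without a class to go by, the estimate is the electronic reaction energy less 15.1 kcal/mol, give or take 2.0 kcal/mol. The margin is too narrow for some kinds of splitting, though, which take off about 18 kcal/mol. In this class by itself 83 steps are counted: a median correction of -14.2 kcal/mol, with four in five from -15.4 kcal/mol to -13.5 kcal/mol; the step told here stands inside that range. The reaction energy in free energy of a further step of this class is estimated by its electronic reaction energy less 14.2 kcal/mol, the margin being 1.2 kcal/mol, as far as that range reaches from the median; the margins told here describe the correction's spread, not the reaction energy's accuracy. On this step the coarser rule gives -2.3 kcal/mol against -1.5 kcal/mol computed: 0.8 kcal/mol apart, inside the coarser rule's margin of 2.0 kcal/mol. The class's rule yields 12.8 kcal/mol less 14.2 kcal/mol, that is -1.4 kcal/mol, and leaves 0.1 kcal/mol to the computed -1.5 kcal/mol: inside the class's margin of 1.2 kcal/mol; on this step the class's rule is the closer of the two. The def2-SVP basis is too small for the bonds of oxidised sulfur. B3LYP-D3(BJ)/def2-SVP puts this step's electronic reaction energy too low: on the same geometries ωB97M-V/def2-TZVP gives +19.1 kcal/mol. In free energy that makes +4.8 kcal/mol, which is uphill, not downhill.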